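`CO[C@H:4]([CH:2]=[CH2:3])[CH2:5][C:9](Cl)=[CH2:6]`

What is "the barrier" of this step, when one saddle point can be quoted as several different numbers?

Begin with the ring of six atoms in which the bonds change: C3, C2, C4, C5, C9 and C6. The reaction as drawn is `CO[C@H:4]([CH:2]=[CH2:3])[CH2:5][C:9](Cl)=[CH2:6]>>CO/[CH:4]=[CH:2]\[CH2:3][CH2:6][C:9](Cl)=[CH2:5]`. In the reactant, C3 and C2 share a double bond, as do C9 and C6. The methoxy group stands on C4 and the chlorine on C9. Reading across the arrow, C3-C6 forms and C4-C5 breaks. C2-C4 rises to a double bond, and so does C5-C9. C3-C2 drops to a single bond, and so does C9-C6. At the transition state these six atoms form a chair. As drawn, from left to right, this step is a Cope rearrangement.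

So, how high is the saddle point? How does each kind of energy place it? Where does the count start, and where does the step lead?

We need a convention before any figure. Here the level is ωB97M-V/def2-TZVP//B3LYP-D3(BJ)/def2-SVP in the gas phase, energies are told in electronic energy and a barrier is measured from the reactant at its lowest located minimum, save where something else is named. On this footing the calculation gives a barrier that comes to 38.1 kcal/mol above the reactant at its lowest located minimum, in electronic energy at ωB97M-V/def2-TZVP//B3LYP-D3(BJ)/def2-SVP in the gas phase.

Now walk through the kinds of energy in turn. Zero-point energy comes in with a barrier that comes to 37.4 kcal/mol above the reactant at its lowest located minimum, in electronic energy with zero-point energy at ωB97M-V/def2-TZVP//B3LYP-D3(BJ)/def2-SVP in the gas phase. For enthalpy, the step has a barrier that comes to 36.7 kcal/mol above the reactant at its lowest located minimum, in enthalpy at ωB97M-V/def2-TZVP//B3LYP-D3(BJ)/def2-SVP in the gas phase. Free energy brings a barrier that comes to 39.3 kcal/mol above the reactant at its lowest located minimum, in free energy (harmonic, 1 atm) at ωB97M-V/def2-TZVP//B3LYP-D3(BJ)/def2-SVP in the gas phase. The treatment of the low modes is the next choice, and here the step shows a barrier that comes to 38.5 kcal/mol above the reactant at its lowest located minimum, in free energy (low modes after Grimme, 1 atm) at ωB97M-V/def2-TZVP//B3LYP-D3(BJ)/def2-SVP in the gas phase.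

A standard state is the fixed concentration of each dissolved species, or the fixed pressure of a gas, to which a free energy is referred. On the concentration scale, the harmonic treatment gives a barrier that comes to 39.3 kcal/mol above the reactant at its lowest located minimum, in free energy (harmonic, 1 M) at ωB97M-V/def2-TZVP//B3LYP-D3(BJ)/def2-SVP in the gas phase. The low-mode treatment on that scale gives a barrier that comes to 38.5 kcal/mol above the reactant at its lowest located minimum, in free energy (low modes after Grimme, 1 M) at ωB97M-V/def2-TZVP//B3LYP-D3(BJ)/def2-SVP in the gas phase.

Where does the count start? This step has one reacting molecule. Counting from the end of the path itself, the step shows a barrier that comes to 35.3 kcal/mol above the minimum at the reactant end of the path, in electronic energy at ωB97M-V/def2-TZVP//B3LYP-D3(BJ)/def2-SVP in the gas phase.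

Where does the step lead? The step has a reaction energy of -5.0 kcal/mol between the minima at the two ends of the path, in electronic energy at ωB97M-V/def2-TZVP//B3LYP-D3(BJ)/def2-SVP in the gas phase. It also shows a reaction energy of -6.2 kcal/mol between the minima at the two ends of the path, in electronic energy at B3LYP-D3(BJ)/def2-SVP in the gas phase.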